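At first sight of the two structures the forecaster thought of a very reactive ylide and an alkyne activated by its difluoromethyl group.

The step as drawn is `CC(C)/[CH:9]=[N+:5](/C)[CH2-:7].FC(F)[C:1]#[CH:3]>>CC(C)[C@H:9]1[N:5](C)[CH2:7][CH:3]=[C:1]1C(F)F`. The step drawn here, read from left to right, is a 1,3-dipolar cycloaddition of an azomethine ylide to an alkyne. Partner A is `[CH2-:7]/[N+:5](C)=[CH:9]\C(C)C`, which bears N5, C7 and C9, and partner B is `[CH:3]#[C:1]C(F)F`, which bears C1 and C3.

What can be read off the drawing? C7 bears two hydrogens and C9 bears the isopropyl group. C1 bears the difluoromethyl group and C3 bears one hydrogen. Two bonds form, C9-C1 and C7-C3, and a ring of five atoms closes through N5. C9-N5 drops to a single bond, and the triple bond between C1 and C3 is drawn double in the product.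

What might the transition state look like? The forecaster reasoned that the difluoromethyl group would pull electron density from C1 and leave C3 the more electrophilic carbon. It reasoned that C7 would be the most nucleophilic end of the ylide. C7-C3 should therefore be the shorter of the two contacts. The forecaster expected C9-C1 to stay the longer one, with C1 the weaker electrophile.

How high should the barrier be, and where should the transition state lie? The forecaster reasoned that a very reactive dipole and a moderately activated alkyne would give a low barrier. A strongly exothermic ring closure should place the transition state early, with the new bonds still long.

Is there one saddle point between the two ends? The calculation locates a saddle point with a single imaginary frequency of 208i cm-1. The path runs in one stage.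

How long are the two contacts there? The optimised structure has C7-C3 at 2.52 Å at the transition state. The forecast of 2.25 Å for C7-C3 was 0.27 Å too short. The other contact comes out with C9-C1 at 2.62 Å. The forecast of 2.55 Å for C9-C1 was 0.07 Å too short, which counts as a hit. The ring of the product has C9-C1 at 1.52 Å at the product end of the path and C7-C3 at 1.50 Å. In the motion across the saddle point, C9-C1 makes up 34% of the stretching of the two forming bonds in the imaginary mode, and C7-C3 makes up 66% of the stretching of the two forming bonds in the imaginary mode.

How far have the bonds come at that point? The charges are IAO charges and the bond orders are of Wiberg's kind, in the IAO basis, at B3LYP-D3(BJ)/def2-SVP. The structure shows C9-C1 with a bond order of 0.16 at the transition state and C7-C3 with a bond order of 0.21. The bonds that were there from the start stand with C9-N5 with a bond order of 1.36, C1-C3 with a bond order of 2.65 and C7-N5 with a bond order of 1.33. C9-C1 has made 13% of its change in bond order, and C7-C3 has made 16% of its change in bond order. The two forming bonds have made 14% of their change in bond order on average. At the transition state, C7-C3 and C9-C1 are about equally far along. The blind forecast that the transition state would be early holds: the transition state is early.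

Which way does charge move between the partners? Partner A has given up 0.18 e of charge at the transition state, and partner B has taken up 0.18 e of charge at the transition state. The frontier orbitals of the separate partners point the same way: the gap from the HOMO of partner A to the LUMO of partner B at B3LYP-D3(BJ)/def2-SVP, 4.0 eV, is smaller than the gap from the HOMO of partner B to the LUMO of partner A at B3LYP-D3(BJ)/def2-SVP, 8.5 eV.

What does the step cost and what does it return? Here the level is B3LYP-D3(BJ)/def2-TZVP//B3LYP-D3(BJ)/def2-SVP in the gas phase, energies are told in electronic energy and a barrier is measured from the complex of the two partners, save where something else is named. Reaching the shape of the saddle point has its price for each partner: the electronic distortion energy of partner B at B3LYP-D3(BJ)/def2-SVP in the gas phase, 5.5 kcal/mol, is larger than that of partner A, 4.2 kcal/mol. Set against this stands an electronic interaction energy of -17.6 kcal/mol between the two distorted partners at the transition state at B3LYP-D3(BJ)/def2-SVP in the gas phase. For the step as a whole the calculation gives a -73.7 kcal/mol reaction energy at B3LYP-D3(BJ)/def2-TZVP//B3LYP-D3(BJ)/def2-SVP in the gas phase, in electronic energy, between the minima at the two ends of the path. The climb to the saddle point comes out as a 2.4 kcal/mol barrier at B3LYP-D3(BJ)/def2-TZVP//B3LYP-D3(BJ)/def2-SVP in the gas phase, in electronic energy, above the complex of the two partners. The blind forecast of 11.0 kcal/mol for the barrier in electronic energy above the complex of the two partners at B3LYP-D3(BJ)/def2-TZVP//B3LYP-D3(BJ)/def2-SVP in the gas phase was 8.6 kcal/mol too high.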